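Two bonds have to be made and two double bonds have to be reduced in `C=[C:3]=[O:2].CO[CH:1]=[C:9]=O>>C=[C:3]1[O:2][C:9](=O)[C@@H:1]1OC`: C1-C3 and C9-O2 form, while C1-C9 and C3-O2 each drop to a single bond. As drawn, from left to right, this step is a [2+2] cycloaddition of two ketenes to a 4-alkylidene beta-lactone (the diketene type).

One molecule, `C=[C:3]=[O:2]`, is the parent ketene. Its chain runs from a methylene end through the central carbon C3 to the terminal oxygen O2, and C3 is double-bonded to both of its neighbours. The other molecule, `CO[CH:1]=[C:9]=O`, is methoxyketene. Its chain runs from C1 through C9 to an unlabelled oxygen, with C1 double-bonded to C9 and C9 double-bonded to that oxygen. C1 carries the methoxy group, attached through the methoxy oxygen, and one hydrogen. C9 carries nothing beyond C1 and its oxygen.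

The new bond C1-C3 joins the substituted end of methoxyketene to the central carbon of the parent ketene. The new bond C9-O2 joins the central carbon of methoxyketene to the oxygen of the parent ketene. Each ketene gives up one of its double bonds: C1-C9 in methoxyketene and C3-O2 in the parent ketene. The double bond from C3 to its methylene end stays as drawn, and so does the carbon-oxygen double bond at C9.

The product, `C=[C:3]1[O:2][C:9](=O)[C@@H:1]1OC`, holds a four-membered ring. Its ring atoms run from C1 to C3, on to O2, on to C9 and back to C1. Around this ring, C3 bears the exocyclic methylene group, C9 bears the carbonyl oxygen, and C1 bears the methoxy group and its hydrogen. O2 now links C3 to C9 as the ring oxygen. C1 is the one stereocentre of the product, and the drawing gives it a defined configuration. The two ends of the new bond C1-C3 thus differ as drawn: C1 holds the methoxy group and a hydrogen, and C3 holds the methylene group and O2. These four bonds are the ones to watch along the path that runs from the saddle point down to both ends.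

How far a bond has come means the share that it has made of its change in Wiberg bond order between the path's two ends; energies are electronic, at B3LYP-D3(BJ)/def2-SVP, in the gas phase, counted from the complex of the two partners. The step has a barrier of 17.4 kcal/mol and a reaction energy of -31.5 kcal/mol. The saddle point in numbers: C1-C3 1.95 Å (bond order 0.40) and C9-O2 2.36 Å (bond order 0.14). There the two forming bonds have come 28% of their way on the mean; in its class, 251 steps computed alike, the median is 33% and eight of ten lie between 26% and 44%: this step lies inside that span. Halved at the median of their reaction energies, -30.8 kcal/mol, these steps show a median of 28% at the saddle points of the more downhill half and of 39% in the other half: in this class the bonds have come less far at the saddle points of the more downhill steps; this step is of the more downhill half. Over 87 classes computed alike the classes' saddle points lie at a median of 27% in the most downhill third of the classes, by their median reaction energies (-107.9 kcal/mol to -31.5 kcal/mol), of 39% in the middle third and of 51% in the third at the uphill end (-9.5 kcal/mol to +39.7 kcal/mol); this step's class, at -30.8 kcal/mol, stands in the middle third; for related steps textbooks know this direction, the more downhill the earlier the saddle point, as the Hammond postulate. In 97 of every 100 steps of this step's class the bond that stands in C1-C3's place is further along at the saddle point than the one in C9-O2's, in 0 the other way round; in 3 the two are level or no call can be made; in this step C1-C3 is the further along.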